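Two bonds have to be made in `C/[N+:6]([CH2-:1])=[CH:9]\C#N.C/[CH:5]=[N:7]/C>>C[N:6]1[CH2:1][N:7](C)[C@H:5](C)[C@@H:9]1C#N`, C9-C5 and C1-N7, and no atom leaves. On the left, C1 is a methylene end with a formal negative charge, N6 carries the formal positive charge and a methyl group, and C9 bears the cyano group. The partner has a methyl group on C5 and another on N7, and C5-N7 drops to a single bond, as does N6-C9. The step drawn here, read from left to right, is a 1,3-dipolar cycloaddition of an azomethine ylide to an imine. The product is a five-membered ring holding two nitrogens. The saddle point between the two ends has the endo shape.

How high is that saddle point? And once we have a number, which kind of energy is it, and from which zero is it counted? We keep these questions apart on the board.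

We fix our ground before writing anything down: we take the setting, unless another is named: electronic energy, ωB97M-V/def2-TZVP//B3LYP-D3(BJ)/def2-SVP, the gas phase, with a barrier measured from the separated molecules. On that ground the calculation gives a 4.9 kcal/mol barrier in electronic energy above the separated molecules at ωB97M-V/def2-TZVP//B3LYP-D3(BJ)/def2-SVP in the gas phase. Now we walk along the kinds of energy, one term at a time. Zero-point energy is the vibrational energy that a molecule keeps even in its lowest vibrational state. With that term in, we have a 7.1 kcal/mol barrier in electronic energy with zero-point energy above the separated molecules at ωB97M-V/def2-TZVP//B3LYP-D3(BJ)/def2-SVP in the gas phase. Enthalpy is next, and it stands at a 6.3 kcal/mol barrier in enthalpy above the separated molecules at ωB97M-V/def2-TZVP//B3LYP-D3(BJ)/def2-SVP in the gas phase. Free energy brings us to a 20.1 kcal/mol barrier in free energy (harmonic, 1 atm) above the separated molecules at ωB97M-V/def2-TZVP//B3LYP-D3(BJ)/def2-SVP in the gas phase. Treating the low modes in their own way gives a 20.4 kcal/mol barrier in free energy (low modes after Grimme, 1 atm) above the separated molecules at ωB97M-V/def2-TZVP//B3LYP-D3(BJ)/def2-SVP in the gas phase. The standard state is the remaining choice on this line. For that choice we write down an 18.2 kcal/mol barrier in free energy (harmonic, 1 M) above the separated molecules at ωB97M-V/def2-TZVP//B3LYP-D3(BJ)/def2-SVP in the gas phase, and beside it an 18.5 kcal/mol barrier in free energy (low modes after Grimme, 1 M) above the separated molecules at ωB97M-V/def2-TZVP//B3LYP-D3(BJ)/def2-SVP in the gas phase.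

Up to here every number starts from the separated molecules. The two partners also form a complex, and that minimum at the reactant end of the path is a zero of its own. From it the calculation has a 12.2 kcal/mol barrier in electronic energy above the complex of the two partners at ωB97M-V/def2-TZVP//B3LYP-D3(BJ)/def2-SVP in the gas phase. In free energy, from the same complex, we read a 15.8 kcal/mol barrier in free energy (harmonic, 1 M) above the complex of the two partners at ωB97M-V/def2-TZVP//B3LYP-D3(BJ)/def2-SVP in the gas phase. How far apart are the two zeros? Counted from the complex of the two partners the barrier in electronic energy at B3LYP-D3(BJ)/def2-SVP in the gas phase is 10.1 kcal/mol higher than counted from the separated molecules. One caution: in a basis of this size each partner borrows the other's basis functions once the two are close, which lowers the complex and the transition state by a few kcal/mol against the separated molecules (basis-set superposition).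

Where does the step lead? We find a reaction energy that comes to -32.5 kcal/mol in electronic energy between the minima at the two ends of the path at B3LYP-D3(BJ)/def2-SVP in the gas phase. We also find a reaction energy that comes to -42.7 kcal/mol in electronic energy between the minima at the two ends of the path at ωB97M-V/def2-TZVP//B3LYP-D3(BJ)/def2-SVP in the gas phase.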